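I begin with the groups on the reacting atoms in `C=C[N:3]=[N+:8]=[N-:9].C[C:1]#[C:2]c1ccccn1>>C=C[n:3]1[n:8][n:9][c:1](C)[c:2]1-c1ccccn1`. N3 carries a vinyl group. N8 bears the positive formal charge and N9 the negative one. C1 carries a methyl group. C2 carries a pyridyl ring, bonded through the ring carbon next to the ring nitrogen. C1 and C2 are joined by a triple bond. Two bonds must form: N3-C2 and N9-C1. That closes a five-membered ring of N3, N8, N9, C1 and C2, so the vinyl group and the pyridyl ring end up on neighbouring ring atoms.

The step drawn here, read from left to right, is a 1,3-dipolar cycloaddition of an azide to an alkyne.

How high is the climb, and how far down does the step lead? The forecaster reasoned that two new bonds and the new heterocycle should make the step strongly favourable. It judged that the vinyl and pyridyl groups side by side should trim that gain slightly. The forecaster thought that thermal additions of this kind should be sluggish. It reasoned that an internal alkyne should resist at both forming bonds. It argued that conjugation from the pyridyl and vinyl groups should help the orbital match a little. It concluded that the barrier should sit a little above that of simple partners.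

I need a number now. The level is ωB97M-V/def2-TZVP//B3LYP-D3(BJ)/def2-SVP in the gas phase and the energies are given in electronic energy, unless something else is named; a barrier is counted from the separated molecules. The calculation arrives at a 20.3 kcal/mol barrier in electronic energy above the separated molecules at ωB97M-V/def2-TZVP//B3LYP-D3(BJ)/def2-SVP in the gas phase. The blind forecast of 26.0 kcal/mol for the barrier in electronic energy above the separated molecules at ωB97M-V/def2-TZVP//B3LYP-D3(BJ)/def2-SVP in the gas phase lies 5.7 kcal/mol over the calculated value.

Where does that count begin? The separated molecules are one zero. The two partners also form a complex. From that minimum I count a 24.8 kcal/mol barrier in electronic energy above the complex of the two partners at ωB97M-V/def2-TZVP//B3LYP-D3(BJ)/def2-SVP in the gas phase. Counted from the complex of the two partners the barrier in electronic energy at B3LYP-D3(BJ)/def2-SVP in the gas phase is 6.9 kcal/mol higher than counted from the separated molecules. The depth of the complex is no sharp number here: in a double-zeta basis close partners borrow each other's basis functions, and that lowers both the complex and the transition state by a few kcal/mol against the separated molecules.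

Now I hold the geometries fixed and change the level. With the saddle point and the minima on both sides kept as optimised at B3LYP-D3(BJ)/def2-SVP, the barrier in electronic energy above the separated molecules in the gas phase comes to 13.2 kcal/mol at B3LYP-D3(BJ)/def2-SVP, 17.9 kcal/mol at B3LYP-D3(BJ)/def2-TZVP, 13.4 kcal/mol at PBE0-D3(BJ)/def2-SVP, 17.4 kcal/mol at PBE0-D3(BJ)/def2-TZVP and 20.3 kcal/mol at ωB97M-V/def2-TZVP. I take each shift in turn. Set against B3LYP-D3(BJ)/def2-SVP, B3LYP-D3(BJ)/def2-TZVP//B3LYP-D3(BJ)/def2-SVP raises the barrier, counted from the separated molecules, by 4.7 kcal/mol, both in electronic energy in the gas phase. Next, set against B3LYP-D3(BJ)/def2-SVP, PBE0-D3(BJ)/def2-SVP//B3LYP-D3(BJ)/def2-SVP moves the barrier, counted from the separated molecules, by 0.2 kcal/mol, which counts as about the same, both in electronic energy in the gas phase. Then, set against B3LYP-D3(BJ)/def2-SVP, PBE0-D3(BJ)/def2-TZVP//B3LYP-D3(BJ)/def2-SVP raises the barrier, counted from the separated molecules, by 4.2 kcal/mol, both in electronic energy in the gas phase.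

Solvent comes last. I start with one polar medium and two continuum models. Going from the gas phase to a conductor-like polarizable continuum model of acetonitrile at B3LYP-D3(BJ)/def2-SVP, in electronic energy, raises the barrier, counted from the separated molecules, by 3.3 kcal/mol. The second model comes next: going from the gas phase to the SMD (solvation model based on density) continuum model of acetonitrile at B3LYP-D3(BJ)/def2-SVP, in electronic energy, raises the barrier, counted from the separated molecules, by 2.3 kcal/mol. Now I change the solvent. Going from the gas phase to a conductor-like polarizable continuum model of toluene at B3LYP-D3(BJ)/def2-SVP, in electronic energy, raises the barrier, counted from the separated molecules, by 1.9 kcal/mol. Its second model closes the series: going from the gas phase to the SMD (solvation model based on density) continuum model of toluene at B3LYP-D3(BJ)/def2-SVP, in electronic energy, moves the barrier, counted from the separated molecules, by 0.6 kcal/mol, which counts as about the same.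

Where does the step lead? The path ends with a reaction energy in electronic energy between the minima at the two ends of the path at ωB97M-V/def2-TZVP//B3LYP-D3(BJ)/def2-SVP in the gas phase that comes to -67.1 kcal/mol. The geometry's own level has a reaction energy in electronic energy between the minima at the two ends of the path at B3LYP-D3(BJ)/def2-SVP in the gas phase that comes to -65.2 kcal/mol. The separate molecules show a reaction energy in electronic energy between the separate, relaxed molecules of the two sides at ωB97M-V/def2-TZVP//B3LYP-D3(BJ)/def2-SVP in the gas phase that comes to -71.7 kcal/mol. The blind forecast of -60.0 kcal/mol for the reaction energy in electronic energy between the separate, relaxed molecules of the two sides at ωB97M-V/def2-TZVP//B3LYP-D3(BJ)/def2-SVP in the gas phase lies 11.7 kcal/mol over the calculated value.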